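In the step `CC(=O)c1ccc([C:6](=[CH2:9])[N-:4][N+:7]#[C:3]C)cc1>>CC(=O)c1ccc([C:6]2=[N:4][N:7]=[C:3](C)[CH2:9]2)cc1`, the groups at the reacting atoms can be read off directly: the two nitrogens N4 and N7 are bonded only to their chain neighbours, C9 is a methylene end with two hydrogens, C3 carries a methyl group, and C6 carries a phenyl ring with an acetyl group in the para position. The step drawn here, read from left to right, is a 1,5-electrocyclisation of an N-vinyl nitrile imine.

The reactant `[CH2:9]=[C:6]([N-:4][N+:7]#[C:3]C)c1ccc(C(C)=O)cc1` is an open chain of five atoms, C9, C6, N4, N7 and C3, with a formal negative charge on N4 and a formal positive charge on N7. C6 stands second in this chain, so its aryl substituent is attached next to both C9 and N4. C6-C9 is drawn as a double bond, C3-N7 as a triple bond, and N4-C6 and N4-N7 as single bonds. The two ends of the chain, C3 and C9, are the atoms that must join. The new bond C3-C9 forms between the methyl-bearing carbon and the methylene end, and it is the one new bond of the step. C6-C9 drops to a single bond. N4-C6 rises to a double bond. C3-N7 drops to a double bond. N4-N7 is drawn as a single bond on both sides.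

The electron pairs can be followed along the chain: the lone pair on N4 moves in between N4 and C6, a pair of C6-C9 moves over to C3-C9, and a pair of C3-N7 moves onto N7 as a lone pair. Both formal charges are gone in the product `CC(=O)c1ccc([C:6]2=[N:4][N:7]=[C:3](C)[CH2:9]2)cc1`, a neutral molecule. That product contains a five-membered ring of three carbon atoms and two adjacent nitrogen atoms. The methylene group keeps both its hydrogens and now stands between C3 and C6. C3 keeps its methyl group, and C6 keeps its aryl substituent. The acetyl group and the phenyl ring are drawn alike on both sides of the arrow.

Energies are electronic, at B3LYP-D3(BJ)/def2-SVP in the gas phase, counted from the minimum at the reactant end of the path; how far a bond has come means the share made of its change in Wiberg bond order between the path's two ends. The step has a barrier of 17.3 kcal/mol and a reaction energy of -41.0 kcal/mol. The saddle point has C3-C9 at 2.41 Å (bond order 0.32). At the saddle point the forming bond has come 26% of its way; its class, 104 steps computed alike, has a median of 26%, with eight of ten from 25% to 28%: this step lies at that median. Up to a reaction energy of -39.9 kcal/mol, their median, these steps make up the more downhill half, with saddle points at a median of 26%; the other half at 27%: within a point of each other: in this class the two halves do not part; this step is of the more downhill half. Beside two other classes computed alike, from the most downhill on, each with its median reaction energy and the median of how far the bonds have come at its saddle points: this step's own class, 104 steps: -39.9 kcal/mol, 26%; 180 steps of the kind a 4 pi electrocyclic ring closure of a pentadienyl cation: -21.1 kcal/mol, 29%; 183 steps of the kind a 1,5-shift of an acyl group between the two oxygens of an enol ester of a 1,3-dicarbonyl compound: +0.3 kcal/mol, 50%. Eight of ten or more of the steps of this step's class keep within 2 points of its median; allow for as much on a next step of the class. B3LYP-D3(BJ)/def2-SVP puts this step's reaction energy too high: on the same geometries ωB97M-V/def2-TZVP gives -51.3 kcal/mol. At ωB97M-V/def2-TZVP the median reaction energy for this step's class would be about -51 kcal/mol in place of -39.9 kcal/mol.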